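Which groups sit on the reacting atoms in `Cl[C:3](=[CH2:8])[CH:9]=[O:2].CO[C:4]1=[CH:7]CCCC1>>CO[C@@:4]12CCCC[C@@H:7]1[CH2:8][C:3](Cl)=[CH:9][O:2]2`? Chlorine sits on C3, which also carries the methylene end C8 and the aldehyde carbon C9, and C9 is double-bonded to O2. In the other molecule a methoxy group sits on C4. Its neighbour C7 carries one hydrogen, and C4 and C7 both belong to a six-membered carbon ring.

Which bonds must change to reach the product? Two bonds form: C8-C7 and O2-C4. C8-C3, C9-O2 and C7-C4 each drop to a single bond, and C3-C9 rises to a double bond. The chlorine stays on C3 and the methoxy group stays on C4.

What kind of step is this? The step drawn here, read from left to right, is a hetero-Diels-Alder reaction of a heterodiene with an alkene. The ring that holds the reacting double bond sits under the diene's two inner atoms, and the group on that ring's reacting carbon points away from them.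

Where do the structures come from? The saddle point and the minima on both sides were optimised at B3LYP-D3(BJ)/def2-SVP, and every other level here is a single point on those structures. That leaves two questions open: what does each other level do to the barrier, and what value does each level give? For the numbers that come next, unless the sentence names something else, read every energy as electronic energy at B3LYP-D3(BJ)/def2-SVP in the gas phase and every barrier as measured from the separated molecules.

What happens when only the basis set changes? Set against B3LYP-D3(BJ)/def2-SVP, B3LYP-D3(BJ)/def2-TZVP//B3LYP-D3(BJ)/def2-SVP raises the barrier, counted from the separated molecules, by 4.5 kcal/mol; both barriers are in electronic energy in the gas phase.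

And when the basis set stays and the functional changes? Set against B3LYP-D3(BJ)/def2-SVP, ωB97X-D/def2-SVP//B3LYP-D3(BJ)/def2-SVP raises the barrier, counted from the separated molecules, by 4.0 kcal/mol; both barriers are in electronic energy in the gas phase.

The remaining level differs in both functional and basis set. What does it do? Set against B3LYP-D3(BJ)/def2-SVP, M06-2X/6-311+G(d,p)//B3LYP-D3(BJ)/def2-SVP raises the barrier, counted from the separated molecules, by 5.0 kcal/mol; both barriers are in electronic energy in the gas phase.

How high is the barrier at each level? At the level of the geometry, the calculation gives a barrier of 9.5 kcal/mol above the separated molecules, in electronic energy at B3LYP-D3(BJ)/def2-SVP in the gas phase. The change of basis set brings a barrier of 14.0 kcal/mol above the separated molecules, in electronic energy at B3LYP-D3(BJ)/def2-TZVP//B3LYP-D3(BJ)/def2-SVP in the gas phase. The change of functional brings a barrier of 13.5 kcal/mol above the separated molecules, in electronic energy at ωB97X-D/def2-SVP//B3LYP-D3(BJ)/def2-SVP in the gas phase. The remaining level brings a barrier of 14.5 kcal/mol above the separated molecules, in electronic energy at M06-2X/6-311+G(d,p)//B3LYP-D3(BJ)/def2-SVP in the gas phase.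

What separates the two sides of the step, taking the levels in the same order? The level of the geometry has a reaction energy of -36.9 kcal/mol between the separate, relaxed molecules of the two sides, in electronic energy at B3LYP-D3(BJ)/def2-SVP in the gas phase. Next comes a reaction energy of -29.1 kcal/mol between the separate, relaxed molecules of the two sides, in electronic energy at B3LYP-D3(BJ)/def2-TZVP//B3LYP-D3(BJ)/def2-SVP in the gas phase. The third entry is a reaction energy of -42.3 kcal/mol between the separate, relaxed molecules of the two sides, in electronic energy at ωB97X-D/def2-SVP//B3LYP-D3(BJ)/def2-SVP in the gas phase. The last entry is a reaction energy of -39.2 kcal/mol between the separate, relaxed molecules of the two sides, in electronic energy at M06-2X/6-311+G(d,p)//B3LYP-D3(BJ)/def2-SVP in the gas phase.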